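`C[C:4]1=[C:3](C(F)(F)F)[C:8](=[O:2])[C:6](=[O:5])[N:1]1C>>C/[C:4]([C:3](C(F)(F)F)=[C:8]=[O:2])=[N:1]\C.[C-:6]#[O+:5]`

`C[Si](C)(C)[C:3]1=[C:4](C)[N:1](C)[C:6](=[O:5])[C:8]1=O>>C[Si](C)(C)[C:3](/[C:4](C)=[N:1]/C)=[C:8]=O.[C-:6]#[O+:5]`

The two reactions shown share their class: either one, taken from left to right as drawn, is a loss of carbon monoxide from a pyrrole-2,3-dione to an imidoylketene.

One group separates these two drawings: the trifluoromethyl member has a trifluoromethyl group on C3, and the trimethylsilyl member has a trimethylsilyl group on that same carbon. On the left of each arrow stands a single molecule, a five-membered ring with two neighbouring carbonyl groups. On the right stand two molecules: an open chain and carbon monoxide. The bond changes are the same in both members. N1-C6 breaks and C6-C8 breaks, which frees C6 and O5 as carbon monoxide, and C6-O5 rises to a triple bond. N1-C4 rises to a double bond, giving an imine. C8-C3 rises to a double bond, and this makes C3, C8 and the oxygen on C8 the ketene end of the chain. C3-C4 drops to a single bond. The changed group sits directly on an atom whose bonds change. On the left, C3 is a ring carbon, double-bonded to C4 and single-bonded to C8. On the right, C3 is a chain carbon, double-bonded to C8 and single-bonded to C4, and it carries the group on both sides. The two broken bonds are further off: C8 stands between C3 and C6, and C4 stands between C3 and N1.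

Both reaction energies are defined alike: the difference between the separate, relaxed molecules of the two sides, with the left-hand side subtracted; the same structures, optimised at B3LYP-D3(BJ)/def2-SVP, are used for both kinds of energy, and the harmonic frequencies come from that level; lower means further towards the negative; at 1.0 kcal/mol or less apart, two reaction energies are too close to call; the level B3LYP-D3(BJ)/def2-SVP and the gas phase are common to the four reaction energies; each free energy is that of ideal gases at 1 atm and 298.15 K; two product molecules have more free motion than the one reactant had, and only the free energy counts that gain of entropy.

In electronic energy the trifluoromethyl member shows a reaction energy of 43.0 kcal/mol, the trimethylsilyl member one of 35.3 kcal/mol: a difference of 7.7 kcal/mol, and the trimethylsilyl member lies lower.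

Taken in free energy, the reaction energy is 27.4 kcal/mol in the trifluoromethyl member's case and 19.6 kcal/mol in the trimethylsilyl member's; the trimethylsilyl member's reaction energy is the lower of the two, by 7.8 kcal/mol.

The trimethylsilyl member's reaction energy less the trifluoromethyl member's equals the energy of an exchange on paper, in which the trimethylsilyl member's reaction runs forwards and the trifluoromethyl member's backwards.

The trifluoromethyl member's reaction energy shifts by -15.6 kcal/mol between electronic energy and free energy; the trimethylsilyl member's shifts by -15.7 kcal/mol; the difference was -7.7 kcal/mol and becomes -7.8 kcal/mol: a change of 0.1 kcal/mol.

In this class, where 202 pairs of 139 reactions are counted, this change of the kind of energy shifts a reaction energy by 16.5 kcal/mol and the difference within a pair by 0.4 kcal/mol, median sizes; in eight pairs out of ten the difference changes by at most 0.8 kcal/mol; ranking is possible in electronic energy for 150 pairs: in free energy the ranking comes out the same in 144, opposite in none, too close to call in 6; this pair was itself counted.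

For a pair of the class that was not counted, carry the difference in electronic energy over unchanged; eight times out of ten the difference in free energy lies within 0.8 kcal/mol of that; of the 150 ranked pairs the ranking survives in 144; the 0.4 kcal/mol of a difference compares with 16.5 kcal/mol for a reaction energy on its own: at least double; what is measured is the change of the kind of energy, not the error of the harmonic treatment.

This pair: a change of 0.1 kcal/mol in the difference, within the 0.8 kcal/mol that covers eight pairs in ten; the ranking is the same both times: the trimethylsilyl member lies lower in electronic energy and in free energy.

How often such an estimate holds was counted on some computed cases of the class; for further cases it may hold less often.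

The electronic reaction energies are better taken from ωB97M-V/def2-TZVP, which on the same geometries gives +32.6 kcal/mol for the trifluoromethyl member and +25.3 kcal/mol for the trimethylsilyl member.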